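Read from its drawing, the reaction `C=[C:4]1[O:5][C:1](=O)[C@:7]1(C)C(=O)OCC>>C=[C:4]=[O:5].CCOC(=O)[C:7](C)=[C:1]=O` carries a methylene group on C4, and a methyl group and an ethyl ester group on C7. As drawn, from left to right, this step is a [2+2] cycloreversion of a 4-alkylidene beta-lactone to two ketenes. In the reactant, a four-membered ring runs through C4, O5, C1 and C7. C1 is a carbonyl carbon bound to the ring oxygen O5 and to C7. C4 holds its methylene group through a carbon-carbon double bond and is bound to O5 and C7. C7 has four carbon neighbours: C4, C1, the methyl carbon and the ester carbonyl carbon. Two bonds break, C7-C4 and C1-O5, and they stand opposite each other in the ring. The C7-C1 bond rises to a double bond, and the O5-C4 bond rises to a double bond. One product is the ketene `C=[C:4]=[O:5]`, in which C4 stands between the methylene carbon and O5. The other is the ketene `CCOC(=O)[C:7](C)=[C:1]=O`, in which C7 bears the methyl and ester groups. C7 is a stereocentre in the reactant and ceases to be one in this ketene. Each barrier stands above the reactant at its lowest located minimum; the barriers told here are electronic energies, all at B3LYP-D3(BJ)/def2-SVP; nothing was optimised in a solvent model: the gas-phase geometries are kept, and the energy in such a model is computed on them as they are. From the gas phase to a conductor-like polarizable continuum model of acetonitrile this step's barrier goes from 47.2 kcal/mol to 44.2 kcal/mol, a shift of -3.0 kcal/mol with the change of medium. Taking the 55 counted steps of the class together, the barrier shifts by a median of -4.7 kcal/mol, in eight of ten steps by -7.1 kcal/mol to -2.9 kcal/mol; this step is one of the counted; it lies within that span. For a further step that belongs to this class, the barrier in the conductor-like model of acetonitrile is estimated as the one in the gas phase less 4.7 kcal/mol; the margin that goes with the estimate is 2.4 kcal/mol, the farthest that the span runs from its median; that margin is on the change of medium alone; with 2.4 kcal/mol of margin on 4.7 kcal/mol, eight cases of ten share the sign of the shift, while its size runs from -7.1 kcal/mol to -2.9 kcal/mol. Taking this step as the case, 47.2 kcal/mol less 4.7 kcal/mol is 42.5 kcal/mol; computed in the conductor-like model of acetonitrile, the barrier is 44.2 kcal/mol, so that 1.7 kcal/mol lies between the two, inside the margin; the barrier in the gas phase, left as it is, lies 3.0 kcal/mol from the value computed in the conductor-like model of acetonitrile.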